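On the board we draw the step, `CC(=O)[C:1]#[N+:9][N-:5]C.COC[C:3](C)=[CH2:7]>>COC[C@@:3]1(C)[C:1](C(C)=O)=[N:9][N:5](C)[CH2:7]1`, and we begin with the groups. C1 carries an acetyl group and is bonded to N9, which bears the formal positive charge. Next to N9 stands N5, with a methyl group and the formal negative charge. On the other molecule, C3 carries a methyl group and a methoxymethyl group, while C7 is a bare methylene end.

The new bonds are C1-C3 and N5-C7. C3-C7 drops to a single bond, and C1-N9 is drawn triple on the left and double on the right. The product has a five-membered ring of C1, N9, N5, C7 and C3.

The step drawn here, read from left to right, is a 1,3-dipolar cycloaddition of a nitrile imine to an alkene.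

At the saddle point the reacting atoms form a ring of five atoms. That saddle point and the minima on both sides are optimised at B3LYP-D3(BJ)/def2-SVP, and every other level is a single point on those geometries. How high does the saddle point stand at each level? What separates the two sides of the step at each level?

Our convention for the board: unless something else is named, barriers are counted from the separated molecules and given in electronic energy, in the gas phase, at B3LYP-D3(BJ)/def2-SVP.

We write the shifts down line by line. On the first line, in electronic energy in the gas phase, the change from B3LYP-D3(BJ)/def2-SVP to B3LYP/def2-SVP//B3LYP-D3(BJ)/def2-SVP raises the barrier, counted from the separated molecules, by 9.1 kcal/mol. We go on to the second line, where in electronic energy in the gas phase, the change from B3LYP-D3(BJ)/def2-SVP to M06-2X/6-311+G(d,p)//B3LYP-D3(BJ)/def2-SVP raises the barrier, counted from the separated molecules, by 5.3 kcal/mol. The third line is for the next single point, and there in electronic energy in the gas phase, the change from B3LYP-D3(BJ)/def2-SVP to M06-2X/def2-TZVP//B3LYP-D3(BJ)/def2-SVP raises the barrier, counted from the separated molecules, by 7.9 kcal/mol. On the fourth line, in electronic energy in the gas phase, the change from B3LYP-D3(BJ)/def2-SVP to ωB97X-D/def2-TZVP//B3LYP-D3(BJ)/def2-SVP raises the barrier, counted from the separated molecules, by 7.8 kcal/mol. The fifth line closes the list: in electronic energy in the gas phase, the change from B3LYP-D3(BJ)/def2-SVP to B3LYP-D3(BJ)/6-31G(d)//B3LYP-D3(BJ)/def2-SVP moves the barrier, counted from the separated molecules, by 0.7 kcal/mol: the two values count as about the same.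

Now we turn to the barriers themselves, line by line in the same order. The geometry's own level heads the column with a barrier of 2.4 kcal/mol above the separated molecules, in electronic energy at B3LYP-D3(BJ)/def2-SVP in the gas phase. The first line carries a barrier of 11.5 kcal/mol above the separated molecules, in electronic energy at B3LYP/def2-SVP//B3LYP-D3(BJ)/def2-SVP in the gas phase. Beneath it we write a barrier of 7.7 kcal/mol above the separated molecules, in electronic energy at M06-2X/6-311+G(d,p)//B3LYP-D3(BJ)/def2-SVP in the gas phase. The third line carries a barrier of 10.3 kcal/mol above the separated molecules, in electronic energy at M06-2X/def2-TZVP//B3LYP-D3(BJ)/def2-SVP in the gas phase. The fourth has a barrier of 10.2 kcal/mol above the separated molecules, in electronic energy at ωB97X-D/def2-TZVP//B3LYP-D3(BJ)/def2-SVP in the gas phase. The fifth line holds a barrier of 1.7 kcal/mol above the separated molecules, in electronic energy at B3LYP-D3(BJ)/6-31G(d)//B3LYP-D3(BJ)/def2-SVP in the gas phase, and next to it we note a barrier of 13.5 kcal/mol above the complex of the two partners, in electronic energy at B3LYP-D3(BJ)/6-31G(d)//B3LYP-D3(BJ)/def2-SVP in the gas phase. The depth of the complex is no sharp number here: in a double-zeta basis close partners borrow each other's basis functions, and that lowers both the complex and the transition state by a few kcal/mol against the separated molecules.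

A second column remains, for the two sides of the step, again in the same order. At its head stands a reaction energy of -71.2 kcal/mol between the separate, relaxed molecules of the two sides, in electronic energy at B3LYP-D3(BJ)/def2-SVP in the gas phase. The first line carries a reaction energy of -61.6 kcal/mol between the separate, relaxed molecules of the two sides, in electronic energy at B3LYP/def2-SVP//B3LYP-D3(BJ)/def2-SVP in the gas phase. Beneath it comes a reaction energy of -74.1 kcal/mol between the separate, relaxed molecules of the two sides, in electronic energy at M06-2X/6-311+G(d,p)//B3LYP-D3(BJ)/def2-SVP in the gas phase. The third line has a reaction energy of -70.0 kcal/mol between the separate, relaxed molecules of the two sides, in electronic energy at M06-2X/def2-TZVP//B3LYP-D3(BJ)/def2-SVP in the gas phase. On the fourth we write a reaction energy of -70.8 kcal/mol between the separate, relaxed molecules of the two sides, in electronic energy at ωB97X-D/def2-TZVP//B3LYP-D3(BJ)/def2-SVP in the gas phase. The column ends with a reaction energy of -71.0 kcal/mol between the separate, relaxed molecules of the two sides, in electronic energy at B3LYP-D3(BJ)/6-31G(d)//B3LYP-D3(BJ)/def2-SVP in the gas phase.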